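Which bonds have to be made and broken in `C[B:7](C)[CH2:2]/[CH:8]=[CH:6]/C(F)(F)F>>C[B:7](C)[C@H:6](C(F)(F)F)[CH:8]=[CH2:2]`? The B7-C6 bond forms and the B7-C2 bond breaks, and these are the only two bonds to boron that change.

As drawn, from left to right, this step is a 1,3-borotropic shift of an allylboron compound.

What surrounds boron in the reactant, `C[B:7](C)[CH2:2]/[CH:8]=[CH:6]/C(F)(F)F`? B7 carries two methyl groups and the methylene carbon C2. That gives it three carbon neighbours, and the drawing puts no formal charge on it. Neither of the two methyl groups takes part in a bond change.

What does the carbon chain look like at the other end? C2 is bonded to C8, and C8 is joined to C6 by a double bond. C8 and C6 carry one hydrogen each, and C6 also carries the trifluoromethyl group. The double bond is drawn trans, with C2 and the trifluoromethyl group on opposite sides of it. Neither molecule holds a ring.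

How do the carbon-carbon bonds answer the shift of boron? The three carbons C2, C8 and C6 form one unit, and B7 is bonded to one end of it in the reactant and to the other end in the product. C8 is the middle atom and has no bond to boron on either side. In the same step, C2-C8 rises to a double bond and C8-C6 drops to a single bond.

What is new in the product, `[CH2:2]=[CH:8][C@H:6]([B:7](C)C)C(F)(F)F`? C6 now bears B7, a hydrogen, the trifluoromethyl group and C8. These are four different substituents, and the stereocentre is drawn with one configuration. C2 has become the methylene end of a terminal vinyl group.

Barriers from the reactant at its lowest located minimum, in electronic energy, in the gas phase, on geometries optimised at B3LYP-D3(BJ)/def2-SVP.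

Between B3LYP-D3(BJ)/def2-SVP and B3LYP-D3(BJ)/def2-TZVP this step's barrier moves by +3.2 kcal/mol: from 14.4 kcal/mol to 17.6 kcal/mol.

Of its class 49 steps are computed alike: for them that move has a median of +2.2 kcal/mol, and eight of ten lie between +1.6 kcal/mol and +2.6 kcal/mol: this step lies over the upper end of that span.

A next step of this class computed alike: its barrier at B3LYP-D3(BJ)/def2-SVP plus the class's median, give or take 0.6 kcal/mol, is what to expect at B3LYP-D3(BJ)/def2-TZVP: it held in eight of ten or more of these steps.

On this step itself 14.4 kcal/mol with the median added gives 16.6 kcal/mol, 1.0 kcal/mol from the 17.6 kcal/mol at B3LYP-D3(BJ)/def2-TZVP: outside that allowance; without the median added the miss is 3.2 kcal/mol; this step is one of the 49 steps counted.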